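Look at the reaction as drawn, `FC(F)(F)c1cccc(-[n:9]2[n:4][n:1][c:8](C(F)(F)F)[n:3]2)c1>>FC(F)(F)c1cccc([N-:9][N+:3]#[C:8]C(F)(F)F)c1.[N:4]#[N:1]`, and start with the groups on the reacting atoms: C8 bears a trifluoromethyl group, and N9 bears a benzene ring with a second trifluoromethyl group meta to N9. The step drawn here, read from left to right, is a loss of dinitrogen from a 2,5-disubstituted tetrazole to a nitrile imine. What exactly is the reactant? You have a five-membered ring of four nitrogen atoms and one carbon atom, and you can walk round it: N9, N4, N1, C8, N3, and back to N9. The two substituted ring atoms, N9 and C8, are both bonded to N3. The other three ring atoms, N1, N3 and N4, carry no substituent at all, and N4 and N1 form the edge of the ring opposite N3. Which bonds have to go? Two bonds break, C8-N1 and N9-N4, and you can see what those two breaks do: the ring opens, and the N4-N1 unit is cut loose from both of its neighbours. One molecule goes in and two come out. The benzene ring and its trifluoromethyl group take no part, since no bond of theirs changes between the two sides as drawn. What is new on the right? N4 and N1 leave as dinitrogen, joined by a triple bond. In the organic product the ring is gone: N9 carries a formal negative charge and stays bonded to N3, N3 carries a formal positive charge, and C8-N3 is drawn as a triple bond, with the trifluoromethyl group still on C8. Counted from the reactant at its lowest located minimum: electronic energies, gas phase, geometries from B3LYP-D3(BJ)/def2-SVP throughout. This step's barrier is 39.2 kcal/mol at B3LYP-D3(BJ)/def2-SVP and 47.5 kcal/mol at ωB97M-V/def2-TZVP: it moves by +8.3 kcal/mol. For that change the class's median is +7.9 kcal/mol over 125 steps computed alike; eight of ten lie between +6.8 kcal/mol and +9.0 kcal/mol; this step lies inside that span. In eight of ten or more of these steps the class's median, added to the barrier at B3LYP-D3(BJ)/def2-SVP, gave the barrier at ωB97M-V/def2-TZVP to within 1.1 kcal/mol: on a next step of the class computed alike allow for that much. Tried on this step: 47.1 kcal/mol expected, 47.5 kcal/mol found at ωB97M-V/def2-TZVP: off by 0.4 kcal/mol, inside the allowance.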